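The groups at the reacting carbons can be read straight off the drawing: `CO[C@@:4]1(c2ccoc2)[CH:7]=[CH:6][C:5]1=O>>CO/[C:4](c1ccoc1)=[CH:7]/[CH:6]=[C:5]=O`. The step drawn here, read from left to right, is an electrocyclic ring opening of a cyclobutenone to a vinylketene. C4, a stereocentre in the reactant, carries a methoxy group, bound through its oxygen, and a furan ring, joined through its beta carbon. One neighbour of C4 in the four-membered ring is C5, the carbonyl carbon. The other is C7, which carries one hydrogen and is double-bonded to C6, which also carries one hydrogen and is bonded to C5. In the step, C5-C4 breaks, and the four-membered ring opens into a chain running C4, C7, C6, C5. C5-C6 rises to a double bond, leaving C5 with two double bonds, one to oxygen and one to C6: this is the ketene end of the chain. C6-C7 drops to a single bond. C7-C4 rises to a double bond, drawn in the product with the methoxy group trans to C6 and the furan ring cis to C6. The geometries are those optimised in the gas phase, and a solvent model enters by single-point energies on them; barriers are heights above the reactant at its lowest located minimum; every barrier here is an electronic energy at B3LYP-D3(BJ)/def2-SVP. The barrier of this step is 21.2 kcal/mol in the gas phase, 21.0 kcal/mol in a conductor-like polarizable continuum model of acetonitrile, a shift of -0.2 kcal/mol with the change of medium. Looking at all 919 counted steps of this class, the barrier shifts by a median of +1.4 kcal/mol, in eight of ten steps by +0.4 kcal/mol to +2.1 kcal/mol; this step, itself counted, lies below that span. Should a further step of the class come up, the estimate of the barrier in the conductor-like model of acetonitrile is the value in the gas phase plus 1.4 kcal/mol, plus or minus 1.0 kcal/mol, the span's greatest distance from the median; no error of a continuum model is in that margin, only the spread of the shift; the margin of this class is larger than half of its median shift (1.0 kcal/mol against 1.4 kcal/mol): in eight of ten counted steps the barrier shifts the same way, by +0.4 kcal/mol at one end and +2.1 kcal/mol at the other. This step's barrier by the rule is 21.2 kcal/mol plus 1.4 kcal/mol, which is 22.6 kcal/mol; the barrier computed in the conductor-like model of acetonitrile is 21.0 kcal/mol, so that 1.6 kcal/mol lies between the two, outside the margin; had nothing been added, only 0.2 kcal/mol would lie between the two: this step is served better without the rule.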